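Question: in the step `C=C(C)C(N)[C:1](O)=[O:2].[H][H]>>C=C(C)C(N)[CH:1](O)[OH:2]`, which bonds change, what sits at the reacting atoms, and where does the barrier of this step stand among the steps of its class?

C1-Ha and O2-Hb have to be made, Hb-Ha has to be broken, and C1-O2 drops to a single bond in the same step. What is called its class here: steps of two public data sets, computed anew, whose bonds form, break and change in order between the same elements and in the same pattern as this one's.

One reactant, `C=C(C)C(N)[C:1](=[O:2])O`, is a carboxylic acid. Its acid carbon C1 carries the doubly bonded oxygen O2, a hydroxy group and one carbon neighbour. That neighbour bears an amino group, a hydrogen and an alkene carbon, and the alkene carbon in turn carries a methyl group and a terminal methylene joined to it by a double bond. The other reactant, `[H][H]`, is dihydrogen: Hb and Ha joined by a single bond, with no other atom attached. Neither reactant carries a formal charge as drawn.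

The pair of hydrogens adds across the carbon-oxygen double bond of the acid group, Ha at the carbon end and Hb at the oxygen end. At the saddle point the reacting atoms C1, O2, Hb and Ha form a ring of four atoms. The hydroxy group on C1, the amino group and the carbon-carbon double bond stand unchanged as drawn. In the product, `C=C(C)C(N)[CH:1](O)[OH:2]`, C1 is a saturated carbon that bears two hydroxy groups, the new hydrogen Ha and its carbon neighbour, and O2 now bears Hb.

Geometries from B3LYP-D3(BJ)/def2-SVP; on them electronic energies in the gas phase, barriers from the separated molecules. 69.1 kcal/mol at B3LYP/def2-SVP, 66.9 kcal/mol at B3LYP-D3(BJ)/def2-SVP: this step's barrier moves by -2.2 kcal/mol between the two. In its class, 44 steps computed alike, the same change comes to -2.2 kcal/mol in the median and to between -2.7 kcal/mol and -1.7 kcal/mol in eight of ten: this step lies inside that span. Add the class's median to a barrier at B3LYP/def2-SVP: in eight of ten or more of these steps the sum lay within 0.5 kcal/mol of the barrier at B3LYP-D3(BJ)/def2-SVP; on a next step of the class allow for as much. On this step itself 69.1 kcal/mol with the median added gives 66.9 kcal/mol, 0.0 kcal/mol from the 66.9 kcal/mol at B3LYP-D3(BJ)/def2-SVP: within that allowance; taken as it is, the barrier at B3LYP/def2-SVP misses that at B3LYP-D3(BJ)/def2-SVP by 2.2 kcal/mol; this step is one of the 44 steps counted.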